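`O=[N+]([O-])/[CH:2]=[CH:5]/[CH:9]=[CH2:7].N#C[C:6]#[C:3]C#N>>N#C[C:6]1=[C:3](C#N)[C@H:2]([N+](=O)[O-])[CH:5]=[CH:9][CH2:7]1`

`C/[CH:2]=[CH:5]/[CH:9]=[CH2:7].N#C[C:6]#[C:3]C#N>>C[C@H:2]1[CH:5]=[CH:9][CH2:7][C:6](C#N)=[C:3]1C#N`

The two reactions drawn here belong to one class: read from left to right, each is a Diels-Alder reaction with an alkyne as the dienophile.

The two structures differ at one position: C2 carries a nitro group in the nitro member and a methyl group in the methyl member. The remainder of the drawings is common to the two reactions. The open-chain partner in each is a conjugated diene with a chain of four carbons, its double bonds being C5-C2 and C7-C9, and with C7 as an unsubstituted methylene end. The other partner in each is one and the same alkyne, with the triple bond C6-C3 and one cyano group on each of these two carbons. Two new bonds form, C7-C6 and C2-C3, and no bond breaks. Within the diene, C5-C2 drops to a single bond, C7-C9 drops to a single bond, and C9-C5 rises to a double bond. C6-C3 goes from a triple bond to a double bond. The varied group sits directly on a reacting atom: C2 is a chain end of the diene and an end of the new bond C2-C3. Each product is a six-membered carbon ring running C2, C5, C9, C7, C6, C3, with the cyano groups still on C6 and C3 and the varied group on C2, a ring carbon with one hydrogen and a drawn stereocentre.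

The two barriers have the same kind of zero: the separated molecules; the level B3LYP-D3(BJ)/def2-SVP and the gas phase apply to every barrier here; each structure is optimised at B3LYP-D3(BJ)/def2-SVP, and the harmonic frequencies are computed on it at the same level; which barrier is the lower is said only for gaps over 1.0 kcal/mol; 298.15 K and 1 atm, ideal gas, are the conditions of the free energies; the free energy, unlike the electronic energy, counts that two separate molecules give up free motion to reach one saddle point.

In electronic energy, the nitro member has a barrier of 16.1 kcal/mol and the methyl member one of 8.7 kcal/mol: the methyl member has the lower barrier, by 7.4 kcal/mol.

The nitro member comes to a barrier of 28.2 kcal/mol in free energy, the methyl member to one of 21.2 kcal/mol; the methyl member's is the lower by 7.0 kcal/mol.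

From electronic energy to free energy the nitro member's barrier moves by +12.1 kcal/mol and the methyl member's by +12.5 kcal/mol; taken as the methyl member's barrier less the nitro member's, the gap is -7.4 kcal/mol in electronic energy and -7.0 kcal/mol in free energy, a move of 0.4 kcal/mol.

Over 97 counted pairs, made of 133 reactions of this class, a single barrier moves by a median of 12.4 kcal/mol, the gap of a pair by a median of 0.3 kcal/mol, signs left aside; eight of ten gaps stay within 0.7 kcal/mol; of the 62 pairs whose gap is called in electronic energy, the order in free energy is the same in 57, the reverse in none and too close to call in 5; the count takes in this pair too.

Turning to a further pair of the class, take the gap in electronic energy as the estimate of the gap in free energy, usually to within 0.7 kcal/mol; a barrier by itself moves by 12.4 kcal/mol in the median, at least twice as far as a gap (0.3 kcal/mol); these numbers leave aside how near the harmonic treatment comes to the truth.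

This pair's own move of the gap, 0.4 kcal/mol, lies within the 0.7 kcal/mol that covers eight cases of ten; the order of the two holds, with the methyl member the lower in electronic energy as in free energy.

How often such an estimate holds was counted on some computed cases of the class; for further cases it may hold less often.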